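`COC(=O)C[N+:5](=[CH2:7])[O-:3].N#CC[C:2]#[CH:9]`

The ring to look at has five atoms, N5, C7, C9, C2 and O3, and they come from two molecules: `COC(=O)C[N+:5](=[CH2:7])[O-:3].N#CC[C:2]#[CH:9]>>COC(=O)C[N:5]1[CH2:7][CH:9]=[C:2](CC#N)[O:3]1`. As drawn, from left to right, this step is a 1,3-dipolar cycloaddition of a nitrone to an alkyne.

On the left stands the nitrone `[CH2:7]=[N+:5]([O-:3])CC(=O)OC`. N5 bears a formal positive charge and O3 a formal negative charge, and C7 is a methylene end joined to N5 by a double bond. N5 also carries a methylene group that leads to a methyl ester. Beside the nitrone stands the alkyne `[CH:9]#[C:2]CC#N`, whose triple bond is C9-C2. C9 is the terminal carbon and bears a hydrogen. C2 carries a methylene group that bears the cyano group.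

On the right stands one neutral molecule, `COC(=O)C[N:5]1[CH2:7][CH:9]=[C:2](CC#N)[O:3]1`, a five-membered ring in which nitrogen and oxygen are bonded to each other. Two bonds are new. C7-C9 forms between the methylene end of the nitrone and the hydrogen-bearing alkyne carbon, and O3-C2 forms between the nitrone oxygen and the substituted alkyne carbon. The drawing shows no bond that breaks. C7-N5 drops to a single bond, and C9-C2 drops to a double bond inside the new ring. The formal charges on N5 and O3 are gone from the product.

Both reaction energies are taken between the separate, relaxed molecules of the two sides, the reactant side's energy being taken off the product side's; the level is B3LYP-D3(BJ)/def2-SVP in the gas phase, for geometries and harmonic frequencies too; the class is one in which two molecules become one; each species counts as an ideal gas at 1 atm, 298.15 K. A correction of +18.6 kcal/mol leads from this step's reaction energy of -58.5 kcal/mol in electronic energy to -39.9 kcal/mol in free energy. By itself the entropy term is +15.3 kcal/mol: of two molecules' translation and rotation only one molecule's is left in the product; the rest of the correction, +3.3 kcal/mol, is zero-point energy and thermal enthalpy. Over all 22,021 computed steps in which two molecules become one, whatever their class, none larger than 28 non-hydrogen atoms, the median correction is +18.1 kcal/mol, four in five from +16.1 kcal/mol to +19.7 kcal/mol; where no class is known, add 18.1 kcal/mol to the electronic reaction energy and keep a margin of 2.0 kcal/mol. That margin comes from the classes counted, most of them cycloadditions, and does not hold for every class: many steps that join two molecules add only about 15 kcal/mol. Counting this class alone, 422 steps give a median correction of +16.9 kcal/mol, four in five between +15.4 kcal/mol and +18.3 kcal/mol; this step lies over that range. The finer rule puts the reaction energy in free energy of a further step of the class at its electronic reaction energy plus 16.9 kcal/mol, margin 1.5 kcal/mol, that range's farthest reach from its median; it is the correction's spread that the margin measures: how accurate the reaction energy is at this level is another matter. On this step the coarser rule gives -40.4 kcal/mol against -39.9 kcal/mol computed: 0.5 kcal/mol apart, inside the coarser rule's margin of 2.0 kcal/mol. By the class's median, -58.5 kcal/mol plus 16.9 kcal/mol, the estimate for this step is -41.6 kcal/mol: a gap of 1.7 kcal/mol to the computed -39.9 kcal/mol, outside the class's margin of 1.5 kcal/mol; here the coarser rule comes nearer.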